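`CC(=O)O[C@H]1C(C)(C)[C@H:6]2[C:7](=O)[O:9][C@@H:5]1[CH:2]=[CH:4]2`

Next to C6 stands a carbon with two methyl groups, and next to C5 a carbon with an acetate ester on it, in the reaction as drawn: `CC(=O)O[C@H]1C(C)(C)[C@H:6]2[C:7](=O)[O:9][C@@H:5]1[CH:2]=[CH:4]2>>O=[C:7]=[O:9].CC(=O)O[C@H]1C(C)(C)[CH:6]=[CH:4][CH:2]=[CH:5]1`. As drawn, from left to right, this step is a retro-Diels-Alder loss of carbon dioxide from the bicyclic adduct of a 2-pyrone and an alkene.

On the left stands one molecule, `CC(=O)O[C@@H]1[C@H:5]2[CH:2]=[CH:4][C@H:6]([C:7](=O)[O:9]2)C1(C)C`. It has two bridgehead carbons, C5 and C6, each with one hydrogen, and three bridges span them: the lactone unit made of C7 and O9, the two carbons C2 and C4 with their double bond, and the two saturated carbons that carry the ester and the methyl groups. C5 is bonded to the ring oxygen O9 of the lactone. C6 is bonded to its carbonyl carbon C7, which bears a doubly bonded oxygen in addition to O9.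

On the right stand two molecules. One is carbon dioxide, `O=[C:7]=[O:9]`, whose carbon is C7 and one of whose oxygens is O9. The other is `CC(=O)O[C@@H]1C=CC=CC1(C)C`, a cyclohexadiene: a ring of six carbons with two double bonds.

Two bonds break: C6-C7 and C5-O9. The drawing shows no new bond between atoms that were apart on the left; what is new on the right are double bonds between atoms already linked. C6-C4 rises to a double bond. C2-C5 also rises to a double bond. Between them, C4-C2 drops to a single bond. O9-C7 rises to a double bond, and C7 then carries two double bonds to oxygen.

Each reaction energy is the difference between the separate, relaxed molecules of the two sides: what the product side has, less what the reactant side has; throughout this class one molecule becomes two; the level is B3LYP-D3(BJ)/def2-SVP in the gas phase, for geometries and harmonic frequencies too; 298.15 K, every species an ideal gas at 1 atm. A correction of -15.4 kcal/mol leads from this step's reaction energy of -3.2 kcal/mol in electronic energy to -18.6 kcal/mol in free energy. -13.2 kcal/mol is the entropy term by itself: splitting one molecule into two trades vibration for translation and rotation; the remaining -2.2 kcal/mol of the correction comes from zero-point energy and thermal enthalpy. Over 8,144 computed steps of every class in which one molecule becomes two (up to 24 non-hydrogen atoms), the median of the corrections is -15.1 kcal/mol and four in five fall between -17.1 kcal/mol and -13.3 kcal/mol; for a similar step of a class not counted here: take 15.1 kcal/mol off its electronic reaction energy; margin 2.0 kcal/mol. The margin is too narrow for some kinds of splitting, though, which take off about 18 kcal/mol. In this one class 384 steps are counted: median correction -15.2 kcal/mol, four fifths of them between -15.6 kcal/mol and -14.8 kcal/mol; the step told here stands inside that range. With the class known, take 15.2 kcal/mol off a further step's electronic reaction energy to get the one in free energy, with a margin of 0.4 kcal/mol, that range's farthest reach from its median; such a margin covers the correction alone and says nothing of how accurate either reaction energy is. The coarser rule, worked on this step, gives -18.3 kcal/mol where the calculation has -18.6 kcal/mol: 0.3 kcal/mol apart, inside the coarser rule's margin of 2.0 kcal/mol. The class's rule, worked likewise: -3.2 kcal/mol less 15.2 kcal/mol gives -18.4 kcal/mol, 0.2 kcal/mol from the computed -18.6 kcal/mol, inside the class's margin of 0.4 kcal/mol; the nearer estimate is the class's.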